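The reactant end of the path holds two molecules with every drawn bond intact, and the whole change as drawn is `CC(=O)[C:8](C)=[N+:7]=[N-:9].CCS(=O)(=O)[C:6]#[N:2]>>CCS(=O)(=O)[C:6]1=[N:2][N:9]=[N:7][C@@:8]1(C)C(C)=O`. As drawn, from left to right, this step is a 1,3-dipolar cycloaddition of a diazo compound to a cyano group. In the diazo compound, C8 carries a methyl group and an acetyl group and is doubly bonded to N7, which bears the formal positive charge and is doubly bonded in turn to N9, which bears the formal negative charge. The other molecule has C6 triply bonded to N2 and singly bonded to the sulfur of an ethylsulfonyl group. Two bonds form, C8-C6 and N9-N2, and these close a ring of five atoms: C8, C6, N2, N9 and N7. C8-N7 drops to a single bond. C6-N2, triple in the reactant, is drawn double in the product. C8 in the product bears the methyl group, the acetyl group, N7 and C6.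

Two pairs of atoms are to be watched along the path, C8 with C6 and N9 with N2. For these, the bond orders are of Wiberg's kind, in the IAO basis. Energies are given in electronic energy at B3LYP-D3(BJ)/def2-SVP in the gas phase and a barrier is counted from the complex of the two partners, unless something else is named. Take C8 and C6, then N9 and N2. Once 1% of the stretch of the path in which the bonds change lies behind, the electronic energy at B3LYP-D3(BJ)/def2-SVP in the gas phase has come to 3.8 kcal/mol above the complex of the two partners; C8-C6 measures 2.60 Å (bond order 0.08), N9-N2 measures 2.73 Å (0.04).

Where does the transition state lie? The transition state is reached at 44% of the stretch of the path in which the bonds change. How high is the transition state? In the calculation it carries a barrier of 11.6 kcal/mol at B3LYP-D3(BJ)/def2-SVP in the gas phase, in electronic energy, above the complex of the two partners. A further computation yields a barrier of 15.7 kcal/mol at ωB97M-V/def2-TZVP//B3LYP-D3(BJ)/def2-SVP in the gas phase, in electronic energy, above the complex of the two partners. Which of the two new bonds has come further at the transition state? At the transition state, N9-N2 is less advanced than C8-C6. And how far along in bond order do the two forming bonds stand at the transition state? At the transition state the two forming bonds stand, on average, at 34% of their change in bond order; under 40% counts as early and over 60% as late, so it is early; the per cent of the stretch measures something else, the place on the way.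

Do C8-C6 and N9-N2 change together, or one after the other? Along the path C8-C6 changes before N9-N2. In figures, C8-C6 is half changed at 46% of the stretch of the path in which the bonds change, and N9-N2 is half changed at 69% of that stretch. The path has a single stage.

The same two pairs, C8 with C6 and N9 with N2, are looked at once more. Once 99% of the stretch of the path in which the bonds change lies behind, the electronic energy at B3LYP-D3(BJ)/def2-SVP in the gas phase has come to 4.1 kcal/mol below the complex of the two partners; C8-C6 measures 1.52 Å (bond order 0.95), N9-N2 measures 1.56 Å (0.91). The path goes on beyond the point at 99% of that stretch: the energy there is still 3.0 kcal/mol above the minimum at the product end of the path. The calculation gives a reaction energy of -7.1 kcal/mol at B3LYP-D3(BJ)/def2-SVP in the gas phase, in electronic energy, between the minima at the two ends of the path.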